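`c1csc(/[CH:3]=[CH:9]/[CH:7]=[CH2:5])c1.C[N:1]=[O:2]>>C[N:1]1[C@@H:3](c2cccs2)[CH:9]=[CH:7][CH2:5][O:2]1`

`[CH2:3]=[CH:9][CH:7]=[CH2:5].C[N:1]=[O:2]>>C[N:1]1[CH2:3][CH:9]=[CH:7][CH2:5][O:2]1`

As drawn, from left to right, either reaction is a hetero-Diels-Alder reaction of a diene with a heterodienophile.

The one change: the 2-thienyl member has a 2-thienyl group on C3, and the hydrogen member has a hydrogen in that spot. Nothing else differs. The diene is a chain of four carbons, C3, C9, C7 and C5 in that sequence, drawn with double bonds at C3-C9 and C7-C5. In the hydrogen member it is plain butadiene; in the 2-thienyl member it is butadiene with a thiophene ring attached at one end. The partner in both is nitrosomethane, with a methyl group on N1 and a double bond at N1-O2. Two bonds form: C3-N1 and C5-O2. No bond breaks outright. C3-C9 drops to a single bond, C7-C5 drops to a single bond, N1-O2 drops to a single bond, and C9-C7 rises to a double bond. The changed group stands directly on C3, an atom that gains a bond, the new one to N1. Each product is a six-membered ring of N1, C3, C9, C7, C5 and O2, in which N1 and O2 are neighbours and methyl stays on N1. In the 2-thienyl member's product, C3 is a stereocentre as drawn; in the hydrogen member's product, C3 is a methylene.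

A barrier means, for both members, the height above the separated molecules; two barriers that lie 1.0 kcal/mol or less apart count as too close to call; no structure is optimised anew in the solvent model: the geometries are the gas-phase ones; electronic energy and the level B3LYP-D3(BJ)/def2-SVP hold for every barrier here.

The 2-thienyl member comes to a barrier of 6.2 kcal/mol in the gas phase, the hydrogen member to one of 4.5 kcal/mol: the two lie 1.7 kcal/mol apart, and the hydrogen member has the lower barrier.

The barriers in a conductor-like polarizable continuum model of acetonitrile are 7.8 kcal/mol for the 2-thienyl member and 5.7 kcal/mol for the hydrogen member: the hydrogen member has the lower one, by 2.1 kcal/mol.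

The barriers move by +1.6 kcal/mol for the 2-thienyl member and by +1.2 kcal/mol for the hydrogen member between the gas phase and the conductor-like model of acetonitrile; the gap between the two, counted as the hydrogen member's barrier less the 2-thienyl member's, changes from -1.7 kcal/mol to -2.1 kcal/mol, by 0.4 kcal/mol.

Among 501 counted pairs that 513 reactions of the class form, the median size of a barrier's move is 0.9 kcal/mol, that of a gap's move 0.6 kcal/mol; 1.3 kcal/mol or less holds for eight of ten gaps; the order that is called in the gas phase, in 350 pairs, stands in the conductor-like model of acetonitrile in 322, is turned round in none and is too close to call in 28; this pair is among those counted.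

If a further pair of this class is in question, the gap in the gas phase stands for the gap in the conductor-like model of acetonitrile, give or take 1.3 kcal/mol in eight cases of ten; a single barrier moves further, though by less than twice as much: 0.9 kcal/mol in the median against 0.6 kcal/mol; what is counted is how the change of medium carries through a pair, not the error of the continuum model.

Worked on this pair: a move of 0.4 kcal/mol, within the 1.3 kcal/mol that eight of ten keep; the pair's order holds: the hydrogen member has the lower barrier in the gas phase and in the conductor-like model of acetonitrile.

How often such an estimate holds was counted on some computed cases of the class; for further cases it may hold less often.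

B3LYP-D3(BJ)/def2-SVP puts the gas-phase barriers too low: on the same geometries ωB97M-V/def2-TZVP gives 14.6 kcal/mol for the 2-thienyl member and 13.8 kcal/mol for the hydrogen member.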